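The groups on and next to the reacting atoms can be read from the drawing: `C/[N+:5]([CH2-:1])=[CH:4]\[C:3](C)=O.C[C:7]#[CH:2]>>C[N:5]1[CH2:1][C:7](C)=[CH:2][C@@H:4]1[C:3](C)=O`. As drawn, from left to right, this step is a 1,3-dipolar cycloaddition of an azomethine ylide to an alkyne. In the ylide, N5 bears a methyl group and the formal positive charge. Its neighbour C1 is a methylene end with the formal negative charge. Its other neighbour, C4, is joined to N5 by a double bond and bears one hydrogen and an acetyl group, attached through the carbonyl carbon C3. The alkyne is propyne: C2 is the terminal carbon with its hydrogen, and C7 is the inner carbon with the methyl group. Two new carbon-carbon bonds form across this alkyne: C4-C2 at the acetyl end of the ylide and C1-C7 at its methylene end. The product `C[C:3](=O)[C@H:4]1[CH:2]=[C:7](C)[CH2:1][N:5]1C` has a five-membered ring made of N5, C1, C7, C2 and C4. Its triple bond has become a double bond between C2 and C7, N5 is neutral with three single bonds, and C4 is a stereocentre bearing the acetyl group. Electronic energies in the gas phase, barriers from the separated molecules; both levels on geometries from B3LYP-D3(BJ)/def2-SVP. This step's barrier reads 7.6 kcal/mol at M06-2X/def2-TZVP and 7.0 kcal/mol at ωB97M-V/def2-TZVP, a move by -0.6 kcal/mol. For that change the class's median is -0.6 kcal/mol over 49 steps computed alike; eight of ten lie between -1.1 kcal/mol and -0.4 kcal/mol; this step lies inside that span. For a next step computed alike expect the barrier at ωB97M-V/def2-TZVP within 0.5 kcal/mol of its barrier at M06-2X/def2-TZVP plus the class's median: of the steps counted, eight of ten or more bear that out. For this step the sum of 7.6 kcal/mol and the median is 7.0 kcal/mol; the barrier at ωB97M-V/def2-TZVP is 7.0 kcal/mol, 0.0 kcal/mol away, within the allowance; without the median the distance is 0.6 kcal/mol. This step is one of the 49 steps counted.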